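`C/[CH:4]=[N+:8]1\CCC(=O)[N-:6]1.C1C[C:2](=[O:9])C1`

C4-O9 and N6-C2 are the two bonds to be made in the step `C/[CH:4]=[N+:8]1\CCC(=O)[N-:6]1.C1C[C:2](=[O:9])C1>>C[C@@H:4]1[N:8]2CCC(=O)[N:6]2[C:2]2(CCC2)[O:9]1`, and no bond breaks as drawn. C4-N8 drops to a single bond, and O9-C2 drops to a single bond. As drawn, from left to right, this step is a 1,3-dipolar cycloaddition of an azomethine imine to a carbonyl group.

The azomethine imine `C/[CH:4]=[N+:8]1\CCC(=O)[N-:6]1` is built on a five-membered ring with two adjacent nitrogen atoms, two methylene groups and a carbonyl group. N8 carries the formal positive charge and the double bond to C4, and C4 bears a methyl group and one hydrogen. N6 is the ring neighbour of N8, carries the formal negative charge and is joined to the ring carbonyl carbon. The ketone `[O:9]=[C:2]1CCC1` is a four-membered ring. Its carbonyl carbon is C2, bonded to two ring methylene carbons, and its oxygen is O9. C4 meets O9 and N6 meets C2, so the carbonyl group is built in between the two ends of the chain C4, N8, N6, and N8 and N6 stay joined.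

The product `C[C@H:4]1[O:9][C:2]2(CCC2)[N:6]2C(=O)CC[N:8]12` holds a new five-membered ring beside the old one. The atoms of the new ring are C4, N8, N6, C2 and O9. C2 is now a spiro atom, joined to N6, to O9 and to the two ring carbons of the ketone, and C4 carries its hydrogen, its methyl group, N8 and O9.

The drawings leave open how high the climb is, where its top stands on the path and how the two new bonds share the change. Here the level is B3LYP-D3(BJ)/def2-SVP in the gas phase, energies are told in electronic energy and a barrier is measured from the complex of the two partners, save where something else is named. The bond orders are of Wiberg's kind, in the IAO basis and the charges are IAO charges.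

The separations to look at are C4-O9 and N6-C2: once 26% of the stretch of the path in which the bonds change lies behind, the electronic energy at B3LYP-D3(BJ)/def2-SVP in the gas phase has come to 8.5 kcal/mol above the complex of the two partners; C4-O9 measures 2.26 Å (bond order 0.10), N6-C2 measures 2.35 Å (0.14).

Where does the transition state lie? The transition state lies at 59% of the stretch of the path in which the bonds change. How high is that transition state? The climb comes out as a barrier of 15.7 kcal/mol above the complex of the two partners, in electronic energy at B3LYP-D3(BJ)/def2-SVP in the gas phase. Beside it stands a barrier of 15.1 kcal/mol above the complex of the two partners, in electronic energy at ωB97M-V/def2-TZVP//B3LYP-D3(BJ)/def2-SVP in the gas phase.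

How far have the two forming bonds come on average at the transition state? Early or late is judged here by the bond orders: on average the two forming bonds have come 45% of their way at the transition state (early under 40%, late over 60%), which makes it central; the place on the way, in per cent of the stretch, is a second measure.

Do N6-C2 and C4-O9 change together or one after the other? Along the path N6-C2 and C4-O9 change together. The path has a single stage.

Beyond the transition state, the atoms to look at are again C4 and O9, and N6 and C2: once 96% of the stretch of the path in which the bonds change lies behind, the electronic energy at B3LYP-D3(BJ)/def2-SVP in the gas phase has come to 2.5 kcal/mol below the complex of the two partners; C4-O9 measures 1.48 Å (bond order 0.87), N6-C2 measures 1.59 Å (0.85).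

The path goes on beyond the point at 96% of that stretch: the energy there is still 5.5 kcal/mol above the minimum at the product end of the path. The calculation gives a reaction energy of -8.0 kcal/mol between the minima at the two ends of the path, in electronic energy at B3LYP-D3(BJ)/def2-SVP in the gas phase.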